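Question: which bonds have to be made and broken in `CO[C:6]#[CH:8].C[BH:2]C>>CO[C:6](=[CH2:8])[B:2](C)C`, and what does the calculation give for its barrier? As drawn, from left to right, this step is a hydroboration of an alkyne by a free monomeric borane, boron and hydrogen adding to one side over four centres. The bonds to make are C6-B2 and C8-H2, and the bond to break is B2-H2. The alkyne `[CH:8]#[C:6]OC` ends in a carbon-carbon triple bond, C6-C8. C6 carries a methoxy group through its oxygen, and C8 carries one hydrogen. The borane `C[BH:2]C` has B2 bearing two methyl groups and the hydrogen H2. As drawn, boron goes to the oxygen-bearing carbon C6 and hydrogen to the terminal carbon C8. In the product `[CH2:8]=[C:6](OC)[B:2](C)C`, C6-C8 is a double bond; C6 bears the methoxy group and B2, and C8 is a methylene end holding the former H2 and its original hydrogen. Both barriers are electronic energies in the gas phase, counted from the separated molecules, on geometries from B3LYP-D3(BJ)/def2-SVP. From B3LYP/def2-SVP to B3LYP-D3(BJ)/def2-SVP this step's barrier goes from 8.4 kcal/mol to 2.0 kcal/mol: by -6.4 kcal/mol. That move has a median of -6.1 kcal/mol in its class (67 steps computed alike) and runs from -8.1 kcal/mol to -5.0 kcal/mol in eight of ten: this step lies inside that span. What to allow for on a next step of this class computed alike: 2.0 kcal/mol around the barrier at B3LYP/def2-SVP with the class's median added, as in eight of ten or more of these steps. With nothing added this step's barriers at B3LYP/def2-SVP and at B3LYP-D3(BJ)/def2-SVP lie 6.4 kcal/mol apart; adding the median gives 2.3 kcal/mol and leaves 0.3 kcal/mol: within the allowance. The 67 steps counted include this step.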